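The bonds to be made and broken, by their atom labels, come straight off the drawing: `[N-:2]=[N+:8]=[O:9].C/[CH:4]=[CH:7]/C1CCC1>>C[C@@H:4]1[N:2]=[N:8][O:9][C@H:7]1C1CCC1`. The step drawn here, read from left to right, is a 1,3-dipolar cycloaddition of nitrous oxide to an alkene. Two bonds have to be made: O9-C7 and N2-C4. Nothing gets cut outright, but O9-N8 drops to a single bond, and C7-C4 drops to a single bond as well. On the left stand two molecules. Nitrous oxide is a three-atom chain, N2 to N8 to O9, drawn with a double bond at each link, a formal negative charge on N2 and a formal positive charge on N8. The alkene has its double bond between C4 and C7, drawn trans. C4 bears a methyl group and one hydrogen; C7 bears a cyclobutyl group, a four-membered carbon ring, and one hydrogen. On the right stands one molecule, drawn with no formal charges, built on a five-membered ring that runs C4, N2, N8, O9, C7 and back to C4. In that ring N2 and N8 are joined by a double bond, and O9 is the one oxygen. C4 and C7 are stereocentres in the product, each with its configuration drawn. A reaction energy is the difference between the separate, relaxed molecules of the two sides; electronic energies in the gas phase are used throughout; one set of geometries, optimised at B3LYP-D3(BJ)/def2-SVP, serves both levels. The reaction energy of this step is -12.9 kcal/mol at M06-2X/def2-TZVP, -15.0 kcal/mol at ωB97M-V/def2-TZVP, a shift of -2.1 kcal/mol. Among the 284 steps counted for this class, the same change of level shifts the reaction energy by -2.3 kcal/mol in the median, by -2.9 kcal/mol to -1.8 kcal/mol in eight of ten; this step, one of those counted, lies inside that span. For a further step of this class, the reaction energy at ωB97M-V/def2-TZVP is estimated as the one at M06-2X/def2-TZVP less 2.3 kcal/mol; 0.6 kcal/mol is the margin (how far that span reaches from its median); it is the shift's spread that the margin measures: how near either level comes to the true value is another matter. Worked on this step, -12.9 kcal/mol less 2.3 kcal/mol makes -15.2 kcal/mol, against -15.0 kcal/mol at ωB97M-V/def2-TZVP; the difference, 0.2 kcal/mol, is inside the margin; taken over unchanged, the value at M06-2X/def2-TZVP would lie 2.1 kcal/mol from the one at ωB97M-V/def2-TZVP.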